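In `COC(=O)C[C:1]#[N+:3][S-:7].CO/[CH:9]=[CH:6]/C>>COC(=O)C[C:1]1=[N:3][S:7][C@H:9](OC)[C@H:6]1C`, C1 carries a methylene group bonded to the carbonyl carbon of a methyl ester, C9 carries a methoxy group and C6 a methyl group, while S7 is the terminal atom of its chain, bonded to N3 alone. As drawn, from left to right, this step is a 1,3-dipolar cycloaddition of a nitrile sulfide to an alkene. The left-hand molecule, `COC(=O)C[C:1]#[N+:3][S-:7]`, is the nitrile sulfide, with C1 triple-bonded to N3, a formal positive charge on N3 and a formal negative charge on S7. The other reactant, `CO/[CH:9]=[CH:6]/C`, is an enol ether in which C9 and C6 are joined by a double bond, drawn trans. The sole product, `COC(=O)C[C:1]1=[N:3][S:7][C@H:9](OC)[C@H:6]1C`, is a five-membered ring holding one nitrogen and one sulfur atom, drawn with no formal charges. Two bonds are new on this side: C1-C6 forms between the nitrile carbon and the alkene carbon bearing the methyl group, and S7-C9 forms between the sulfur and the alkene carbon bearing the methoxy group. No link between two atoms is gone outright. C6-C9 drops to a single bond, and C1-N3 is drawn as a double bond where the left side has a triple bond. C9 and C6 are both drawn as stereocentres in the product. Both levels are run on one set of geometries, from B3LYP-D3(BJ)/def2-SVP; the energies are electronic, in the gas phase; each reaction energy is taken between the separate, relaxed molecules of the two sides. The reaction energy of this step is -45.3 kcal/mol at B3LYP-D3(BJ)/def2-SVP, -42.5 kcal/mol at B3LYP-D3(BJ)/def2-TZVP: a shift of +2.8 kcal/mol. For this class (792 counted steps), the median shift is +3.6 kcal/mol and eight of ten fall between +2.7 kcal/mol and +4.7 kcal/mol; this step, one of those counted, lies inside that span. With a further step of this class in hand, the reaction energy at B3LYP-D3(BJ)/def2-TZVP is estimated as the one at B3LYP-D3(BJ)/def2-SVP plus 3.6 kcal/mol, usually to within 1.1 kcal/mol, that span's farthest reach from its median; the margin is on the shift between the two levels alone, not on how accurate either level is. Applied to this step, the rule turns -45.3 kcal/mol into -41.7 kcal/mol (plus 3.6 kcal/mol); the calculation at B3LYP-D3(BJ)/def2-TZVP has -42.5 kcal/mol, a gap of 0.8 kcal/mol, inside the margin.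

How often such an estimate holds was counted on some computed cases of the class; for further cases it may hold less often.

On the same geometries the more reliable ωB97M-V/def2-TZVP gives this step a reaction energy of -53.2 kcal/mol.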